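The question is which bonds change when an ethyl-substituted furan meets nitrosomethane, and how high the barrier of that step is. In `CC[c:8]1o[cH:3][cH:1][cH:9]1` an ethyl group sits on C8, one of the two ring carbons bonded to the furan oxygen; the other such carbon, C3, bears a hydrogen. C9, next to C8, and C1, next to C3, each bear a hydrogen as well. In `C[N:6]=[O:7]` a methyl group sits on N6, and O7 is a terminal oxygen, doubly bonded to N6. Drawn whole, the step is `CC[c:8]1o[cH:3][cH:1][cH:9]1.C[N:6]=[O:7]>>CC[C@@:8]12O[C@@H:3]([CH:1]=[CH:9]1)[N:6](C)[O:7]2`. The step drawn here, read from left to right, is a hetero-Diels-Alder reaction of a diene with a heterodienophile.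

The four ring carbons C3, C1, C9 and C8 make up the diene, with its ends at C3 and C8, and the nitroso group supplies N6 and O7. Two bonds form: C3-N6 joins the hydrogen-bearing end of the diene to the nitrogen, and C8-O7 joins the ethyl-bearing end to the oxygen. Within the furan ring, C3-C1 drops to a single bond, C9-C8 drops to a single bond, and C1-C9 rises to a double bond. N6-O7 drops to a single bond. At the saddle point the reacting atoms form a ring of six atoms, and the transition state is exo. In the product `CC[C@:8]12[CH:9]=[CH:1][C@H:3](O1)[N:6](C)[O:7]2`, C3 and C8 are bridgeheads, joined by the furan oxygen, by the C1-C9 double bond and through N6 and O7. C3 keeps its hydrogen and C8 its ethyl group, and N6 bears the methyl group, C3 and O7.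

Both barriers are electronic energies in the gas phase, counted from the separated molecules, on geometries from B3LYP-D3(BJ)/def2-SVP. At B3LYP-D3(BJ)/def2-SVP this step's barrier is 14.7 kcal/mol, at ωB97M-V/def2-TZVP 19.8 kcal/mol: a move by +5.1 kcal/mol. In its class, 638 steps computed alike, the same change comes to +5.2 kcal/mol in the median and to between +1.3 kcal/mol and +9.4 kcal/mol in eight of ten: this step lies inside that span. For a next step of this class computed alike: add the class's median to the barrier at B3LYP-D3(BJ)/def2-SVP and allow for 4.2 kcal/mol: so near the sum came to the barrier at ωB97M-V/def2-TZVP in eight of ten or more of these steps. Held against this step: the sum, 19.9 kcal/mol, lies 0.1 kcal/mol from the barrier at ωB97M-V/def2-TZVP, 19.8 kcal/mol: inside the allowance.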